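What did the forecaster make of the structures at first sight? The forecaster pictured a fragmentation of the amide through a ring of four atoms. It reasoned that the migrating hydrogen would have to bridge two atoms inside so small a ring, and that a transfer from nitrogen to carbon should be a costly one. The forecaster thought, mistakenly, that the amino group on the alkene would make the accepting carbon somewhat readier to take up the hydrogen; that group sits on the accepting carbon, and its π donation makes the far alkene carbon the nucleophilic one. The forecaster also reasoned that the bonds given up should outweigh the bonds won, so the barrier was expected to be a demanding one.

What can be read off the drawing itself? The reactant is `C=[C:3](N)[C:2](=O)[NH:8]C(N)(N)O`. In it N8 carries H8 and is bonded to the carbonyl carbon C2, and C2 is bonded to C3, the alkene carbon that bears an amino group. Between reactant and products C3-H8 forms, N8-H8 breaks and C2-C3 breaks. The products are `NC(N)(O)[N:8]=[C:2]=O` and `C=[CH:3]N`. The reacting atoms C2, C3, H8 and N8 make up the ring of four at the saddle point.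

Where did the forecaster put the transition state? The forecaster argued that a costly fragmentation should have a saddle point that looks like the products. It expected the carbon-carbon bond to be stretched well beyond a single bond. It expected the new bond from carbon to hydrogen to be clearly in place, though somewhat longer than in a finished molecule.

What does the geometry at the saddle point look like? The calculation gives 1.26 Å for C3-H8 and 1.56 Å for N8-H8 and 1.74 Å for C2-C3 at the transition state.

How are the bonds described beyond their lengths? A word on the measures: bond orders are Wiberg bond orders in the IAO basis and charges are IAO charges, at B3LYP-D3(BJ)/def2-SVP on the data set's geometries. The calculation gives a C3-H8 bond order of 0.46 at the transition state, an N8-H8 bond order of 0.24 and a C2-C3 bond order of 0.61. For the bond inside the nascent isocyanate unit it gives an N8-C2 bond order of 1.48.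

How far has each bond come? On the hydrogen's two bonds: C3-H8 stands at 49% of its change in bond order, and N8-H8 stands at 73% of its change in bond order. On the carbon-carbon bond: C2-C3 stands at 36% of its change in bond order. On the two breaking bonds: N8-H8 is further along than C2-C3 at the transition state. Over all three: on average the three forming and breaking bonds stand at 53% of their change in bond order at the transition state. The calculation also gives a synchronicity of 0.81 at the transition state.

How high is the saddle point? On the convention: energies are given in electronic energy at B3LYP-D3/TZVP in the gas phase, unless something else is named, and a barrier is counted from the reactant as the data set optimised it on its own. The RGD1 data set reports no path followed from this saddle point at a DFT level; it assigned the saddle point to this reaction with a trained classifier; the energies, at B3LYP-D3/TZVP, are the set's own, and the bond orders and charges are ours, at B3LYP-D3(BJ)/def2-SVP on the set's geometries. The calculation gives a barrier in electronic energy at B3LYP-D3/TZVP in the gas phase (above the reactant as the data set optimised it on its own) that comes to 80.5 kcal/mol. For the two sides it gives a reaction energy of 20.4 kcal/mol in electronic energy at B3LYP-D3/TZVP in the gas phase (between the molecules of the two sides, each as the data set optimised it on its own). The way back has a reverse barrier of 60.1 kcal/mol in electronic energy at B3LYP-D3/TZVP in the gas phase (above the separate products, each as the data set optimised it on its own).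

What became of the forecast, item by item? On the barrier: the blind forecast of 65.0 kcal/mol for the barrier in electronic energy at B3LYP-D3/TZVP in the gas phase (above the reactant as the data set optimised it on its own) came out 15.5 kcal/mol too low. On the forming bond: the blind forecast of 1.42 Å for C3-H8 at the transition state came out 0.16 Å too long. On the breaking carbon-carbon bond: the forecast of 2.08 Å for C2-C3 came out 0.34 Å too long. On the position of the saddle point: the blind forecast that the transition state would be late does not hold: this is a central transition state.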